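`C/[N:9]=[N+:6](\C)[N-:4]C.O=[N+]([O-])[CH:1]=[CH2:5]`

Notes to self, starting from the drawing. The dipole is a chain of three nitrogens, and each one carries a methyl group: N9 at one end, N6 in the middle, N4 at the other end. N9 is double-bonded to N6. N6 has the formal positive charge and N4 the formal negative charge. On the alkene, C1 carries the nitro group and one hydrogen, and C5 is the bare methylene end.

The step as drawn: `C/[N:9]=[N+:6](\C)[N-:4]C.O=[N+]([O-])[CH:1]=[CH2:5]>>C[N:9]1[N:6](C)[N:4](C)[C@@H:1]([N+](=O)[O-])[CH2:5]1`.

As drawn, from left to right, this step is a 1,3-dipolar cycloaddition of an azimine to an alkene.

Now read the two sides against each other. N9 ends up bonded to C5 and N4 ends up bonded to C1: those are the two bonds that form. N6 takes no new bond. C5-C1 drops to a single bond, and N9-N6 drops to a single bond. The methyl groups stay on their nitrogens, and the nitro group stays on C1, which in the drawn product holds nitro, N4, C5 and a hydrogen. The drawn product has a five-membered ring, three nitrogens in a row closed by two carbons. The formal charges on N6 and N4 are gone there.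

Two things are open: the height of the path and the order in which the new bonds are made.

Conventions for these notes: what follows is electronic energy at B3LYP-D3(BJ)/def2-SVP in the gas phase, with each barrier counted from the complex of the two partners, wherever nothing else is named. The transition state computed for this step is the exo one. For the bonds, charges are IAO charges and bond orders are Wiberg bond orders in the IAO basis.

The atom pairs to watch are N9 with C5 and N4 with C1. 24% of the way along the stretch of the path in which the bonds change, the electronic energy at B3LYP-D3(BJ)/def2-SVP in the gas phase lies 9.2 kcal/mol above the complex of the two partners; N9-C5 measures 2.15 Å (bond order 0.27), N4-C1 measures 2.71 Å (0.11).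

Where does the transition state lie? The transition state is reached at 40% of the stretch of the path in which the bonds change.

How high does it stand? The calculation gives a 12.4 kcal/mol barrier at B3LYP-D3(BJ)/def2-SVP in the gas phase, in electronic energy, above the complex of the two partners. Right beside it goes a 15.8 kcal/mol barrier at ωB97M-V/def2-TZVP//B3LYP-D3(BJ)/def2-SVP in the gas phase, in electronic energy, above the complex of the two partners.

How far have N9-C5 and N4-C1 come at that point? Early or late is judged here by the bond orders: on average the two forming bonds have come 36% of their way at the transition state (early under 40%, late over 60%), which makes it early; the place on the way, in per cent of the stretch, is a second measure.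

And which of those two is further along there? At the transition state, N9-C5 is further along than N4-C1.

Do the two bonds change together or one after the other? Along the path N4-C1 lags behind N9-C5. Bond by bond, N9-C5 reaches half of its change at 39% of the stretch of the path in which the bonds change, and N4-C1 reaches half of its change at 69% of that stretch. The path has a single stage.

C1 and N4 get one more look, with N9 and C5 beside them. 75% of the way along the stretch of the path in which the bonds change, the electronic energy at B3LYP-D3(BJ)/def2-SVP in the gas phase lies 1.5 kcal/mol above the complex of the two partners; N9-C5 measures 1.52 Å (bond order 0.91), N4-C1 measures 2.04 Å (0.60).

From the point at 75% of that stretch the energy has 21.7 kcal/mol yet to fall to the minimum at the product end of the path. The computed step has a reaction energy of -20.2 kcal/mol at B3LYP-D3(BJ)/def2-SVP in the gas phase, in electronic energy, between the minima at the two ends of the path.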